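Read the groups at the reacting atoms straight off the drawing: `C[B:1](C)[O:8][CH:5]=[CH2:4].N#Cc1cccc([CH:2]=[O:9])c1>>C[B:1](C)[O:9][C@H:2](c1cccc(C#N)c1)[CH2:4][CH:5]=[O:8]`. The step drawn here, read from left to right, is an aldol addition of a boron enolate to an aldehyde over a ring of six in which boron passes from the enolate's oxygen to the aldehyde's.

On the enolate side, `C[B:1](C)[O:8][CH:5]=[CH2:4]`, boron B1 carries two methyl groups, and its third bond runs to O8. O8 sits on C5, a carbon with one hydrogen and a double bond to C4. C4 is a methylene end, with two hydrogens and no other substituent. On the aldehyde side, `N#Cc1cccc([CH:2]=[O:9])c1`, C2 carries one hydrogen, a double bond to O9, and a benzene ring. That ring has a cyano group in the meta position relative to C2.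

The right side holds one molecule, `C[B:1](C)[O:9][C@H:2](c1cccc(C#N)c1)[CH2:4][CH:5]=[O:8]`, in which both partners are joined in an open chain. New on the product side are two bonds, C4-C2 and B1-O9, and gone is O8-B1. C5-O8 rises to a double bond, and C4-C5 and O9-C2 each drop to a single bond. C2 now bears four different groups: its hydrogen, O9, C4 and the cyano-substituted ring. The drawing gives this carbon one defined configuration. C4 is now a methylene link between C2 and C5, and C5, with its hydrogen and O8, is the carbon of a new aldehyde group. O9 now bridges C2 and the dimethylboron unit.

The comparison is of electronic energies in the gas phase; reaction energies are differences between the separate, relaxed molecules of the two sides; the two levels differ in how the energy is computed, not in the structures: the geometries are those of B3LYP-D3(BJ)/def2-SVP. This step's reaction energy is -25.2 kcal/mol at B3LYP-D3(BJ)/def2-SVP and -20.6 kcal/mol at B3LYP-D3(BJ)/def2-TZVP; the shift is +4.6 kcal/mol. For this class (70 counted steps), the median shift is +5.0 kcal/mol, with eight of ten between +4.2 kcal/mol and +5.8 kcal/mol; this step is among those counted and lies inside that span. As to a further step of the class, add 5.0 kcal/mol to its reaction energy at B3LYP-D3(BJ)/def2-SVP to estimate the one at B3LYP-D3(BJ)/def2-TZVP, usually to within 0.8 kcal/mol, that span's farthest reach from its median; the margin is on the shift between the two levels alone, not on how accurate either level is. On this step: -25.2 kcal/mol plus 5.0 kcal/mol gives -20.2 kcal/mol; the calculation at B3LYP-D3(BJ)/def2-TZVP has -20.6 kcal/mol; the two values lie 0.4 kcal/mol apart, inside the margin; taken over unchanged, the value at B3LYP-D3(BJ)/def2-SVP would lie 4.6 kcal/mol from the one at B3LYP-D3(BJ)/def2-TZVP.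

How often such an estimate holds was counted on some computed cases of the class; for further cases it may hold less often.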